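What could the forecaster see? The structures, the bonds that change, and what was asked. What could it not see? Any number from the calculation. I begin with the same drawing: `c1(ccccc1)-c1nn2c(nc([cH:5][c:6]2[O:2][CH2:8][CH:4]=[CH2:1])-c2ccccc2)c1>>c1(C2[C@H:5]([CH2:1][CH:4]=[CH2:8])[C:6](=[O:2])n3c(N=2)cc(n3)-c2ccccc2)ccccc1`.

I read it atom by atom. In the reactant, O2 is bonded to the ring carbon C6, and C8 ties O2 to the allyl group. C5 is the ring carbon next to C6, and it bears a hydrogen. C1 is the methylene end of the double bond C1-C4. Two phenyl groups hang on the fused rings, and neither is bonded to a reacting atom.

Now the product. C1-C5 forms and C8-O2 breaks. O2-C6 rises to a double bond, and so does C4-C8. C1-C4 drops to a single bond, and so does C6-C5. C5 now carries the allyl group and its hydrogen. I commit to that reading.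

In kind, the step is a Claisen rearrangement of an allyl aryl ether.

Next, the forecaster's reasoning. The forecaster reasoned that the cost would lie mainly in disrupting the ring that holds C5 and C6. It thought that loss would be less severe than for a benzene ring. The forecaster judged that the amide-like carbonyl of the product would offer a strong driving force. It reasoned that C5 would have enamine-like character, which should help a little. The forecaster inferred that the oxygen fragment would be well stabilised and pyridone-like. It pictured a loose transition state, with bond breaking ahead of bond making. The forecaster concluded that C8-O2 should be strongly stretched, and that C1-C5 should be longer. It judged that one barrier value and one length for each of these two bonds should capture all this.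

Time for the calculation. The source of both geometries and energies is the neural network potential OrbMol v2. The scale is gas-phase electronic energy, from the minimum on the reactant side.

I take the height of the step now. The computation finds a 27.9 kcal/mol barrier. The blind guess of 32.0 kcal/mol for the barrier turned out 4.1 kcal/mol too high. The barrier rests on a single starting conformer.

The step comes with a -8.7 kcal/mol reaction energy between the minima at either end.

I go on to the bonds, one group at a time. GFN2-xTB provided the Wiberg bond orders. Around C6, the saddle point has C6-C5 with a bond order of 1.27 in the transition state and O2-C6 with a bond order of 1.43. In the allyl fragment, the saddle point has C4-C8 with a bond order of 1.41 and C1-C4 with a bond order of 1.54.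

Now the bond to oxygen. The reactant has C8-O2 of length 1.46 Å at the path's reactant end. The saddle point carries C8-O2 with a bond order of 0.36 at the transition state. Its geometry shows C8-O2 at 1.99 Å at the saddle point. The guess of 2.05 Å for C8-O2 ended up 0.06 Å too long.

One bond remains, the new carbon-carbon bond. The product has a C1-C5 distance of 1.56 Å at the path's end. The saddle point carries C1-C5 with a bond order of 0.29 at the saddle point. Its geometry shows a C1-C5 distance of 2.27 Å at the transition state. The guess of 2.30 Å for C1-C5 turned out 0.03 Å too long. The potential imitates ωB97M-V in def2-TZVPD. The energy of the saddle point was lowered by three tenths of a kcal/mol, to agree with DFT on like steps.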